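The reaction as drawn: `C[N-:1][N+:9]#[C:3]C(F)(F)F.C[C:5](c1ncco1)=[O:2]>>C[N:1]1[N:9]=[C:3](C(F)(F)F)[O:2][C@@:5]1(C)c1ncco1`. As drawn, from left to right, this step is a 1,3-dipolar cycloaddition of a nitrile imine to a carbonyl group.

Two bonds have to be made, C3-O2 and N1-C5, and none has to be broken outright. C3-N9 drops from a triple to a double bond. O2-C5 drops to a single bond. N1-N9 is drawn as a single bond on both sides of the arrow.

The nitrogen partner, `C[N-:1][N+:9]#[C:3]C(F)(F)F`, is a short open chain: a methyl group, then N1, then N9, then C3, then a trifluoromethyl group. N1 carries a formal negative charge and N9 a formal positive charge. C3 has two neighbours, N9 and the trifluoromethyl group. The other molecule, `C[C:5](=[O:2])c1ncco1`, is a ketone. Its carbonyl carbon C5 bears a methyl group and an oxazole ring, attached through the ring carbon that stands between the ring nitrogen and the ring oxygen. O2 is the carbonyl oxygen. None of the oxazole atoms carries a label, and that ring is drawn the same on both sides.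

N1, the chain end with the methyl group, goes to the carbonyl carbon. C3, the chain end with the trifluoromethyl group, goes to the carbonyl oxygen. At the saddle point the reacting atoms form a ring of five atoms.

New in the product, `C[N:1]1[N:9]=[C:3](C(F)(F)F)[O:2][C@@:5]1(C)c1ncco1`, is a ring of five atoms, C5, O2, C3, N9 and N1, and the drawn charges on N1 and N9 are gone. C3 now bears O2, N9 and the trifluoromethyl group. C5 now bears O2, N1, its methyl group and the oxazole ring, and it is drawn with one defined configuration.

Gas phase, electronic energies, barriers from the separated molecules; the geometries come from B3LYP-D3(BJ)/def2-SVP. +4.7 kcal/mol: by so much this step's barrier moves from B3LYP-D3(BJ)/def2-SVP, 3.5 kcal/mol, to ωB97M-V/def2-TZVP, 8.2 kcal/mol. Over 39 steps of the class, computed alike, that change has a median of +2.4 kcal/mol; its middle eight tenths run from +1.5 kcal/mol to +4.5 kcal/mol: this step lies over the upper end of that span. A next step of this class computed alike: its barrier at B3LYP-D3(BJ)/def2-SVP plus the class's median, give or take 2.1 kcal/mol, is what to expect at ωB97M-V/def2-TZVP: it held in eight of ten or more of these steps. For this step the sum is 5.9 kcal/mol and the barrier at ωB97M-V/def2-TZVP 8.2 kcal/mol: 2.3 kcal/mol apart, outside the allowance; with nothing added the two barriers lie 4.7 kcal/mol apart; this step is itself among the 39 steps counted.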